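In `CN1CCN(C(=O)C2(C(=O)N(C[CH:9]=[CH2:6])c3c(F)cc(F)c(F)[c:2]3)CC2)c2ccccc21>>CN1CCN(C(=O)C2(C(=O)N3C[C@@H:9]([CH2:6])[c:2]4c(F)c(F)cc(F)c43)CC2)c2ccccc21`, C2 carries the radical on a fluorinated benzene ring. One neighbour of C2 bears a fluorine, and the other bears an amide nitrogen. That nitrogen also carries an allyl group, whose double bond joins the inner carbon C9 to the terminal carbon C6. Its acyl group is joined through a cyclopropane carbon to a second amide. One bond forms, C9-C2, and C6-C9 becomes single; in the product the radical sits on C6. In kind, the step is a five-membered ring closure by an aryl radical onto an allyl group.

The forecaster reasoned that an aryl radical should be highly reactive. It argued that bringing C9 toward the in-plane radical orbital should be the main cost of the barrier, and that electronic resistance should matter less. The forecaster expected the fluorines to make the radical more electrophilic, which should help the attack on the alkene. The forecaster expected an early transition state, so the forming C9-C2 bond should stay long; the short tether should keep it from being much longer.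

The reactant shows C6-C9 at 1.33 Å at the reactant end. The transition state has C9-C2 measuring 2.33 Å in the transition structure, alongside C6-C9 measuring 1.34 Å in the transition structure. The guess of 2.30 Å for C9-C2 proved 0.03 Å too short. The product has a C9-C2 length of 1.52 Å at the end of the path, alongside C6-C9 measuring 1.48 Å at the end of the path.

The neural network potential OrbMol v2 supplied energies and coordinates. For the energies, gas-phase electronic energy is meant, counted from the starting minimum. The computation shows a barrier of 1.4 kcal/mol for this ring closure. The blind guess of 5.0 kcal/mol for the barrier lay 3.6 kcal/mol too high. The step closes with a -34.8 kcal/mol reaction energy from start to end of the path. One starting conformer lies behind the barrier. The potential was trained to match ωB97M-V/def2-TZVPD.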